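`COC[C@@H]1C[C@H:4]2[N:3]=[N:1][C@@H:6]1[CH:7]=[N:9]2`

Let us start with what is on the board. C4 carries N3 of the two-nitrogen bridge, the ring nitrogen N9 and a methylene carbon. C6 carries N1 of the same bridge, the carbon C7 and a ring carbon that bears the methoxymethyl group. That group therefore sits next to C6, while the neighbour of C4 on that side is the methylene carbon. N1 and N3 are joined by a double bond, and C7 and N9 are joined by a double bond too.

The step we want to think through is `COC[C@@H]1C[C@H:4]2[N:3]=[N:1][C@@H:6]1[CH:7]=[N:9]2>>COC[C@@H]1C[CH:4]=[N:9][CH:7]=[CH:6]1.[N:1]#[N:3]`. The step drawn here, read from left to right, is a retro-Diels-Alder loss of dinitrogen from the bicyclic adduct of an azine and an alkene.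

Going across the arrow, C6-N1 breaks and N3-C4 breaks, and N1 and N3 leave the ring as dinitrogen. N1-N3 rises to a triple bond, C6-C7 rises to a double bond, C4-N9 rises to a double bond, and N9-C7 drops to a single bond. What stays behind is a six-membered ring with one nitrogen in it, N9, and with the methoxymethyl group still in place.

From the structures alone one would expect the two breaking bonds to behave differently. The forecaster reasoned that the lone pair of N9 should feed C4 as N3-C4 stretches. It reasoned that C7 would be a weaker donor to C6, so that lengthening C6-N1 should cost more. The forecaster concluded that N3-C4 would run ahead of C6-N1. It pictured a single transition state with no intermediate on the way. The forecaster argued that an exothermic loss of dinitrogen should bring an early transition state. The forecaster reasoned that the help of N9 at the first cleavage should also enter the height of the barrier.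

Now we turn to the calculation and walk the path from the reactant end. One convention for all that comes: barriers are counted from the minimum at the reactant end of the path; unless something else is named they are given in electronic energy, in the gas phase, at B3LYP-D3(BJ)/def2-SVP. And for the state of a bond, by bond order is meant the Wiberg bond order in the IAO basis.

Where is the highest point between the two ends of the path? The transition state comes at 27% of the stretch of the path in which the bonds change. Now we look at the two bonds that tie the bridge to the ring. At 25% of the stretch of the path in which the bonds change the electronic energy at B3LYP-D3(BJ)/def2-SVP in the gas phase is 7.4 kcal/mol above the minimum at the reactant end of the path, with C6-N1 at 1.84 Å (bond order 0.58), N3-C4 at 1.78 Å (0.61).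

How high is the pass that we have to cross? The climb from the reactant end comes out as a barrier in electronic energy above the minimum at the reactant end of the path at B3LYP-D3(BJ)/def2-SVP in the gas phase that comes to 7.4 kcal/mol. Beside it stands a barrier in electronic energy above the minimum at the reactant end of the path at ωB97M-V/def2-TZVP//B3LYP-D3(BJ)/def2-SVP in the gas phase that comes to 10.8 kcal/mol. On the height of the pass, the blind forecast of 24.0 kcal/mol for the barrier in electronic energy above the minimum at the reactant end of the path at B3LYP-D3(BJ)/def2-SVP in the gas phase came out 16.6 kcal/mol too high. The blind forecast that the transition state would be early holds: judged by how far the bond changes have come, the transition state is early.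

The next thing to ask about is how the two carbon-nitrogen bonds share the work. Do they go one after the other, or side by side? In the calculation, C6-N1 reaches half of its change at 33% of the stretch of the path in which the bonds change, and N3-C4 reaches half of its change at 35% of that stretch. Looking once more at the saddle itself, at the transition state, C6-N1 and N3-C4 are about equally far along. Concerning the sequence, the blind forecast that N3-C4 would change before C6-N1 along the path does not hold: along the path C6-N1 and N3-C4 change together.

How many stages does the whole path hold? The forecast that the path would run in one stage holds: the path runs in one stage.

We cross now to the other side of the saddle, and the same two bonds are still what we look at, with the bridge atoms on their way out of the ring. At 98% of the stretch of the path in which the bonds change the electronic energy at B3LYP-D3(BJ)/def2-SVP in the gas phase is 21.4 kcal/mol below the minimum at the reactant end of the path, with C6-N1 at 2.51 Å (bond order 0.05), N3-C4 at 2.50 Å (0.05). The point at 98% of that stretch is not the path's end: its energy stands 12.0 kcal/mol above the minimum at the product end of the path. The calculation finds a reaction energy in electronic energy between the minima at the two ends of the path at B3LYP-D3(BJ)/def2-SVP in the gas phase that comes to -33.4 kcal/mol.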